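`c1cc(Cc2nnc(-c3ccc4c(c3)OCCO4)o2)c[c:1]([Br:5])c1.[Cu:4]<-1([N:6]2CCCC2=[O:2])<-[NH](CC[NH:3]1C)C`

I begin with the organic partner. Bromine Br5 is bonded to C1 of a benzene ring, and that ring carries a methylene at the carbon meta to C1. The methylene leads to an oxadiazole, which in turn carries a benzodioxane. Here is the step. `c1cc(Cc2nnc(-c3ccc4c(c3)OCCO4)o2)c[c:1]([Br:5])c1.[Cu:4]<-1([N:6]2CCCC2=[O:2])<-[NH](CC[NH:3]1C)C>>[Cu:4]<-1(<-[NH](C)CC[NH:3]1C)([N:6]1CCCC1=[O:2])([Br:5])[c:1]1cccc(c1)Cc1nnc(o1)-c1cc2OCCOc2cc1`. What happens here is an oxidative addition of an aryl halide to a neutral copper complex. Now I read the metal. At the start Cu4 bears dimethylethylenediamine and a deprotonated pyrrolidinone. I find N6 on Cu4, and O2 is the carbonyl oxygen of the same ring. H3 sits on a nitrogen of the diamine. As the drawing has it, Cu4-C1 and Cu4-Br5 form while C1-Br5 breaks. The two drawn molecules make up a single complex at the start. The aryl halide is not yet bound to Cu4 at the start, and its approach is part of the climb. Both geometries and energies were taken from OrbMol v2 (a neural network potential). All three points were computed with paired spins, as a singlet.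

The forecaster had the structures, the type of step, the method and a remark on the start, and no number. The forecaster took the metal for an electron-rich centre held by a neutral chelate and a strongly donating amidate nitrogen, and saw that anionic donor as what made the insertion possible at all. Copper still gave up its electrons reluctantly, the forecaster reasoned, and the step built a crowded, costly centre, which pointed to a substantial barrier and a clearly uphill step. The forecaster judged C1 an essentially unactivated aryl bromide carbon, with the oxadiazole and benzodioxane too far away to act electronically, though their contacts at the start might add a little to the climb. The forecaster then set the carbon-bromine bond between its iodide and chloride relatives to judge the scale of the barrier. The forecaster reasoned that electronic energy carried no entropy penalty, yet the lost contacts and the charge separation at a three-centred saddle still counted against the step. The five-coordinate product seemed poorly stabilised, with only a modest way back. The saddle was pictured as fairly late and three-centred, with the new metal-carbon bond well advanced and the old carbon-bromine bond clearly stretched.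

Now I turn to the calculation. OrbMol v2 aims to copy ωB97M-V/def2-TZVPD; a small network taught at this level on similar steps corrected its electronic energies. Zero-point energy is left out of the electronic energies. Barriers count from the starting minimum, as gas-phase electronic energy, save where noted. I find a climb of 15.1 kcal/mol in electronic energy to the saddle point. One arrangement and conformer of the partners was followed, and a lower one is not ruled out. The guess for the barrier in electronic energy, 31.0 kcal/mol, came out 15.9 kcal/mol too high. With free energy I get a barrier that comes to 14.2 kcal/mol in free energy (298 K, one atmosphere, low modes after Grimme). The correction enters the electronic energy only, and the thermal terms are the potential's own. Where does the step end? The step ends 7.3 kcal/mol above its start in electronic energy. The guess for the end minus the start in electronic energy, 16.0 kcal/mol, ended up 8.7 kcal/mol too high. In free energy at 298 K the end lies at 6.1 kcal/mol against the start. How far has the carbon-bromine bond gone? At the top C1-Br5 stands at 2.25 Å; it is 1.90 Å at the outset and 2.98 Å at the finish. On C1-Br5 in the transition structure the forecaster offered 2.15 Å, which is 0.10 Å too short. And the new bond to carbon? Cu4-C1 is 2.03 Å at the top and 1.90 Å at the finish. The guess of 1.99 Å for Cu4-C1 at the saddle point came out 0.04 Å too short. What about the bromine on the metal? Cu4-Br5 is 2.35 Å at the top and 2.34 Å at the finish. How do the angles at Cu4 run? The angle C1-Cu4-Br5 moves from 61° at the top to 89° at the finish. At the top the angle N6-Cu4-C1 is 94°, at the finish 83°. What does the amidate nitrogen do? Cu4-N6 passes from 1.98 Å at the top to 1.90 Å at the finish. What happens between H3 and O2? At the outset the contact H3···O2 is 1.9 Å, at the top 1.8 Å, at the finish 2.0 Å. One last thing I keep in mind. Only this step of the cycle was calculated.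

One nitrogen of the chelating ligand is held only loosely by copper once this step has ended.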